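`Cl/[CH:7]=[CH:8]\[CH:3]=[CH2:1].N#C[C:2]#[CH:4]`

The ring in which the bonds change holds six atoms, C1, C3, C8, C7, C4 and C2, and the reaction as drawn is `Cl/[CH:7]=[CH:8]\[CH:3]=[CH2:1].N#C[C:2]#[CH:4]>>N#C[C:2]1=[CH:4][C@@H:7](Cl)[CH:8]=[CH:3][CH2:1]1`. As drawn, from left to right, this step is a Diels-Alder reaction with an alkyne as the dienophile. One reactant, `[CH2:1]=[CH:3]/[CH:8]=[CH:7]\Cl`, is a diene, a four-carbon chain running C1, C3, C8, C7, with double bonds at C1-C3 and C8-C7. C1 is a methylene end, and C7 bears the chlorine. The other reactant, `[CH:4]#[C:2]C#N`, is an alkyne whose triple bond C2-C4 carries the cyano group on C2 and a hydrogen on C4. The product, `N#C[C:2]1=[CH:4][C@@H:7](Cl)[CH:8]=[CH:3][CH2:1]1`, is one molecule built on a six-membered ring. The new bonds on the product side are C1-C2 and C7-C4. C1-C3 drops to a single bond, C8-C7 drops to a single bond, and C3-C8 rises to a double bond. C2-C4, triple in the alkyne, is a double bond in the product. The cyano group now stands on the ring carbon C2. C7, with its chlorine and its hydrogen, is a stereocentre, drawn in one configuration. A reaction energy here is the product side's energy less the reactant side's, taken between the separate, relaxed molecules of the two sides; in this class two molecules become one; geometries, harmonic frequencies and energies are all computed at B3LYP-D3(BJ)/def2-SVP in the gas phase. This step's reaction energy is -66.5 kcal/mol in electronic energy and -61.5 kcal/mol with zero-point energy: a correction of +5.0 kcal/mol. The correction is a change in zero-point energy, the energy that every vibration keeps even at absolute zero: two molecules end as one, so free motion has turned into further vibrations, and the product side holds more zero-point energy. Across all classes, over 22,029 computed steps in which two molecules become one (none larger than 28 non-hydrogen atoms), the median of the corrections is +4.5 kcal/mol and four in five fall between +3.4 kcal/mol and +5.6 kcal/mol; for a step whose class is not counted, that gives: electronic reaction energy plus 4.5 kcal/mol, margin 1.1 kcal/mol. That count is mostly of cycloadditions, though, and a whole class of any kind can lie outside its margin. Counting this class alone, 121 steps give a median correction of +4.5 kcal/mol, four in five between +3.7 kcal/mol and +5.2 kcal/mol; this step's own correction lies inside that range. For a further step of the class: add 4.5 kcal/mol to its electronic reaction energy to obtain the one with zero-point energy; margin 0.8 kcal/mol (how far that range reaches from its median); the margins told here describe the correction's spread, not the reaction energy's accuracy. Here the rule by the count of molecules yields -62.0 kcal/mol and the calculation -61.5 kcal/mol: a gap of 0.5 kcal/mol, inside that rule's margin of 1.1 kcal/mol. With the class's median instead, -66.5 kcal/mol plus 4.5 kcal/mol makes -62.0 kcal/mol, 0.5 kcal/mol away from the computed -61.5 kcal/mol, inside the class's margin of 0.8 kcal/mol; the two estimates are equally close.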